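`O=[N+]([O-])/[CH:6]=[CH:9]/[CH:8]=[CH2:1].C1CC1[CH:2]=[O:3]>>O=[N+]([O-])[C@@H:6]1[CH:9]=[CH:8][CH2:1][O:3][C@H:2]1C1CC1`

`[CH2:6]=[CH:9][CH:8]=[CH2:1].C1CC1[CH:2]=[O:3]>>C1CC1[C@H:2]1[CH2:6][CH:9]=[CH:8][CH2:1][O:3]1`

Each of the two reactions drawn here, read from left to right, is a hetero-Diels-Alder reaction of a diene with a heterodienophile.

Same in both: the heterodienophile is cyclopropanecarbaldehyde, with a cyclopropyl ring on the aldehyde carbon C2 and O3 as the carbonyl oxygen. Same too: the four-carbon chain of the diene, C6, C9, C8, C1, drawn with double bonds C6-C9 and C8-C1 and a single bond C9-C8. The hydrogen member uses plain butadiene; the nitro member uses a butadiene with a nitro group on one end carbon.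

Bond changes, identical for the two members: C6-C2 forms and C1-O3 forms. C2-O3 drops to a single bond, C6-C9 drops to a single bond and C8-C1 drops to a single bond, while C9-C8 rises to a double bond.

The one change: C6 carries a nitro group in the nitro member and a hydrogen in that position in the hydrogen member. So the varied group sits directly on a reacting atom, the one that takes the new bond to C2. C1, the other diene end, is a methylene in both.

Products: a six-membered ring of O3, C2, C6, C9, C8 and C1, with a double bond C9-C8 and the cyclopropyl ring on C2. In the nitro member's product the nitro group stands on C6, next to C2; in the hydrogen member's product C6 is a methylene.

The barriers are given in electronic energy, all of them at B3LYP-D3(BJ)/def2-SVP; gaps of 1.0 kcal/mol or less are left uncalled; no structure is optimised anew in the solvent model: the geometries are the gas-phase ones; either member's barrier starts from the separated molecules. The members are compared by their exo transition states, and the endo ones are left out.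

In the gas phase, the nitro member has a barrier of 19.4 kcal/mol and the hydrogen member one of 25.4 kcal/mol: the two lie 6.0 kcal/mol apart, and the nitro member has the lower barrier.

The nitro member comes to a barrier of 21.6 kcal/mol in a conductor-like polarizable continuum model of acetonitrile, the hydrogen member to one of 26.2 kcal/mol, a gap of 4.6 kcal/mol with the nitro member as the lower.

Between the gas phase and the conductor-like model of acetonitrile the two barriers move by +2.2 kcal/mol (the nitro member) and +0.8 kcal/mol (the hydrogen member); taken as the hydrogen member's barrier less the nitro member's, the gap is +6.0 kcal/mol in the gas phase and +4.6 kcal/mol in the conductor-like model of acetonitrile, a move of 1.4 kcal/mol.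

With 501 pairs of 513 reactions of this class counted, barriers move by 0.9 kcal/mol in the median, gaps by 0.6 kcal/mol, each taken without its sign; in eight of ten pairs the gap moves by 1.3 kcal/mol at most; counted over the 350 pairs whose gap is called in the gas phase: the same order in the conductor-like model of acetonitrile in 322, the other order in none, too close to call in 28; this pair is among those counted.

With a further pair of the class in view, take the gap in the gas phase as the estimate of the gap in the conductor-like model of acetonitrile, usually to within 1.3 kcal/mol; a single barrier moves further, though by less than twice as much: 0.9 kcal/mol in the median against 0.6 kcal/mol; these numbers leave aside how near the continuum model comes to the truth.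

With 1.4 kcal/mol, the move of this pair's gap lies beyond the allowance of 1.3 kcal/mol; the order of the two holds, with the nitro member the lower in the gas phase as in the conductor-like model of acetonitrile.

How often such an estimate holds was counted on some computed cases of the class; for further cases it may hold less often.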